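Frontier orbital energies open this case, and they belong to the two molecules of the reaction `C[N-:2][N+:9]#[C:5]C(F)(F)F.C1C[C:4](=[O:8])CCO1>>C[N:2]1[N:9]=[C:5](C(F)(F)F)[O:8][C:4]12CCOCC2`. Partner A is `C[N-:2][N+:9]#[C:5]C(F)(F)F`, which bears N2, C5 and N9, and partner B is `[O:8]=[C:4]1CCOCC1`, which bears C4 and O8. For partner A the calculation places the HOMO of partner A at -7.0 eV at B3LYP-D3(BJ)/def2-SVP and the LUMO of partner A at -1.4 eV at B3LYP-D3(BJ)/def2-SVP. Partner B has the HOMO of partner B at -6.8 eV at B3LYP-D3(BJ)/def2-SVP and the LUMO of partner B at -0.7 eV at B3LYP-D3(BJ)/def2-SVP. Which pairing of an occupied with an empty orbital has the narrower gap? The gap from the HOMO of partner B to the LUMO of partner A at B3LYP-D3(BJ)/def2-SVP, 5.4 eV, is smaller than the gap from the HOMO of partner A to the LUMO of partner B at B3LYP-D3(BJ)/def2-SVP, 6.3 eV.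

The step drawn here, read from left to right, is a 1,3-dipolar cycloaddition of a nitrile imine to a carbonyl group.

The drawn structures show what has to change. Two bonds form, C5-O8 and N2-C4, and the drawing shows no bond breaking outright. C5-N9 drops to a double bond, and O8-C4 drops to a single bond. N2 carries the formal negative charge and a methyl group, N9 carries the formal positive charge, and C5 bears the trifluoromethyl group. C4 sits in the ring of partner B, between two methylene groups. The product is a five-membered ring that shares one carbon with the six-membered ring of partner B.

Several questions are open. How long are the two new contacts at the saddle point? How far has each bond travelled there? Does either partner carry net charge at that point? How high is the climb, and where does the step end?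

On the geometry, the optimised saddle point has 1.98 Å for C5-O8 and 2.30 Å for N2-C4 at the transition state. The product has C5-O8 measuring 1.36 Å at the product end of the path and N2-C4 measuring 1.48 Å. For the electronic picture, the bond orders are of Wiberg's kind, in the IAO basis and the charges are IAO charges, at B3LYP-D3(BJ)/def2-SVP. The new contacts show a C5-O8 bond order of 0.29 at the transition state and an N2-C4 bond order of 0.22. In progress, C5-O8 has made 28% of its change in bond order, and N2-C4 has made 23% of its change in bond order. The two forming bonds have made 25% of their change in bond order on average, with a synchronicity of 0.90 at the transition state. The bonds already present stand at a C5-N9 bond order of 1.91 at the transition state, an O8-C4 bond order of 1.58 and an N2-N9 bond order of 1.51. The transition state is early, and along the path the bonds change in one stage. On the matter of electrons passing between the molecules, the saddle point shows a net charge of 0.00 e on partner A at the transition state and a net charge of 0.00 e on partner B at the transition state.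

The energies come next, and their convention needs stating: what follows is electronic energy at ωB97M-V/def2-TZVP on geometries from B3LYP-D3(BJ)/def2-SVP in the gas phase wherever nothing else is named, with each barrier counted from the separated molecules. For the climb, the calculation gives a barrier in electronic energy above the separated molecules at ωB97M-V/def2-TZVP//B3LYP-D3(BJ)/def2-SVP in the gas phase that comes to 9.4 kcal/mol. What does it cost to bend each partner into its shape at the saddle point? The electronic distortion energy of partner B at B3LYP-D3(BJ)/def2-SVP in the gas phase, 5.0 kcal/mol, is smaller than that of partner A, 17.3 kcal/mol. With the attraction of the bent partners counted in, the 17.3 kcal/mol of electronic energy to distort partner A, the 5.0 kcal/mol of electronic energy to distort partner B and the electronic interaction energy of -17.2 kcal/mol between them add up to the barrier of 5.1 kcal/mol in electronic energy above the separated molecules at B3LYP-D3(BJ)/def2-SVP in the gas phase. The path closes at the product with a reaction energy of -58.4 kcal/mol in electronic energy between the separate, relaxed molecules of the two sides at ωB97M-V/def2-TZVP//B3LYP-D3(BJ)/def2-SVP in the gas phase.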